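Notes to self on the chlorofuran plus fluoroquinone cycloaddition: eight rival paths from one pair of molecules.

Start with what is drawn. The diene `Cl[c:1]1o[cH:2][cH:3][cH:11]1` is a five-membered ring with one oxygen. C1 carries the chlorine, C2 carries a hydrogen, and the ring oxygen sits between them. C11 and C3 are the inner carbons. The partner is a six-membered ring with two carbonyl groups and two carbon-carbon double bonds. Written as `O=C1C=C(F)C(=O)[CH:6]=[CH:4]1`, the labels mark the double bond whose carbons C6 and C4 each carry a hydrogen. C6 is attached to the carbonyl group that also holds the fluorinated carbon. Written as `O=C1C=CC(=O)[CH:7]=[C:8]1F`, the labels mark the other double bond, with fluorine on C8 and hydrogen on C7.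

Now the fork. In every path two bonds form, one at C1 and one at C2, and the reacting atoms make a ring of six at the transition state. C11-C3 rises to a double bond, C1-C11 drops to a single bond and C3-C2 drops to a single bond. The attacked double bond of the quinone becomes single as well. What differs is the pairing and the shape. In path 3 (endo) and path 4 (exo), C1-C6 and C2-C4 form. In path 1 (endo) and path 2 (exo), C1-C4 and C2-C6 form. In path 5 (endo) and path 6 (exo), C1-C8 and C2-C7 form. In path 7 (endo) and path 8 (exo), C1-C7 and C2-C8 form.

A forecast from the structures alone went like this. The forecaster reasoned that fluorine would pull density out of its double bond and make that bond the more reactive one. It reasoned that chlorine should leave C2 as the more nucleophilic end of the furan. Within the fluorinated bond the forecaster thought that C7 would be the better acceptor, so that C2 on C7 should be the matched pairing. The forecaster expected that paths 5 and 6 would have lower barriers than paths 7 and 8. On the unsubstituted bond the forecaster judged that C6 would be the stronger acceptor, which should put paths 1 and 2 below paths 3 and 4. Inside each pair the forecaster expected that the endo path would have the lower barrier, because it thought the carbonyl groups could interact with the diene.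

Convention for the energies: what follows is electronic energy at ωB97M-V/def2-TZVP on geometries from B3LYP-D3(BJ)/def2-SVP in the gas phase wherever nothing else is named, with each barrier counted from the separated molecules. On the order of the eight barriers, the blind forecast that the barriers would rise in the order path 5, path 6, path 7, path 8, path 1, path 2, path 3 and path 4 does not hold: in rising order of the barrier in electronic energy above the separated molecules at ωB97M-V/def2-TZVP//B3LYP-D3(BJ)/def2-SVP in the gas phase: path 1, 13.7 kcal/mol, and path 3, 13.7 kcal/mol, about the same; path 4, 15.4 kcal/mol, and path 2, 15.5 kcal/mol, about the same; path 7, 17.5 kcal/mol, and path 8, 17.6 kcal/mol, and path 5, 18.0 kcal/mol, and path 6, 18.0 kcal/mol, about the same.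

For the two endo paths on the unsubstituted bond, the barrier in electronic energy above the separated molecules at ωB97M-V/def2-TZVP//B3LYP-D3(BJ)/def2-SVP in the gas phase of path 3 and that of path 1 lie 0.0 kcal/mol apart, which counts as about the same. Path 3 and path 1 lie too close to name a winner. Against its exo twin, the barrier in electronic energy above the separated molecules at ωB97M-V/def2-TZVP//B3LYP-D3(BJ)/def2-SVP in the gas phase of path 4 lies 1.7 kcal/mol above that of path 3. Against the exo path on the fluorinated bond, the barrier in electronic energy above the separated molecules at ωB97M-V/def2-TZVP//B3LYP-D3(BJ)/def2-SVP in the gas phase of path 3 lies 3.9 kcal/mol below that of path 8. Over all eight, the calculation gives a range of 4.3 kcal/mol between the lowest and the highest value of the barrier in electronic energy above the separated molecules at ωB97M-V/def2-TZVP//B3LYP-D3(BJ)/def2-SVP in the gas phase in the series.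

Then the saddle points, one at a time. Note for the percentages: by bond order is meant the Wiberg bond order in the IAO basis, at B3LYP-D3(BJ)/def2-SVP. The transition state is central in all eight paths. In the optimised structure, C2-C4 at the transition state of path 3, 1.96 Å, is shorter than C1-C6, 2.21 Å. C1-C6 stands at 39% of its change in bond order at the transition state of path 3, and C2-C4 stands at 56% of its change in bond order. Turning to the exo path with fluorine at the C2 end, C2-C8 at the transition state of path 8, 1.94 Å, is shorter than C1-C7, 2.27 Å, and at the transition state of path 8, C2-C8 is further along than C1-C7. With the furan turned round on the unsubstituted bond, C1-C4 at the transition state of path 1, 2.08 Å, and C2-C6, 2.06 Å, are about the same, and at the transition state of path 1, C2-C6 and C1-C4 are about equally far along. Where chlorine and fluorine end up on neighbouring carbons in the exo shape, C1-C8 at the transition state of path 6, 2.33 Å, is longer than C2-C7, 1.92 Å. C1-C8 stands at 34% of its change in bond order at the transition state of path 6, and C2-C7 stands at 58% of its change in bond order. For the exo twin of path 3, C2-C4 at the transition state of path 4, 1.95 Å, is shorter than C1-C6, 2.30 Å, and C2-C4 is further along than C1-C6 at the transition state of path 4. For the exo twin of path 1, C2-C6 at the transition state of path 2, 2.03 Å, is shorter than C1-C4, 2.17 Å. In the endo twin of path 6, C1-C8 at the transition state of path 5, 2.21 Å, is longer than C2-C7, 1.94 Å. In the endo twin of path 8, C1-C7 at the transition state of path 7, 2.15 Å, is longer than C2-C8, 1.97 Å.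

Now the products. Path 3 comes with a reaction energy of -14.0 kcal/mol in electronic energy between the separate, relaxed molecules of the two sides at ωB97M-V/def2-TZVP//B3LYP-D3(BJ)/def2-SVP in the gas phase on path 3. Path 8 has a reaction energy of -11.5 kcal/mol in electronic energy between the separate, relaxed molecules of the two sides at ωB97M-V/def2-TZVP//B3LYP-D3(BJ)/def2-SVP in the gas phase on path 8. Path 5 shows a reaction energy of -10.5 kcal/mol in electronic energy between the separate, relaxed molecules of the two sides at ωB97M-V/def2-TZVP//B3LYP-D3(BJ)/def2-SVP in the gas phase on path 5. Does the reaction energy go along with the barrier here? Among the eight paths, in every pair that differs in both, the lower barrier in electronic energy above the separated molecules at ωB97M-V/def2-TZVP//B3LYP-D3(BJ)/def2-SVP in the gas phase goes with the lower reaction energy between the separate, relaxed molecules of the two sides; in four further pairs the barrier differs though the reaction energy does not.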